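A ring of four reacting atoms: that is the shape you meet at the transition state of both channels in this case, and the changing bonds all lie in it. You have two reactants. One is `C[O:9][CH3:1]`, where the methyl carbon C1 is bonded to O9. The other carries two multiple bonds, and two labellings show them: `C=C(C)[C:7]#[N:6]` marks the cyano group, C7 and N6, and `C[C:3](C#N)=[CH2:2]` marks the carbon-carbon double bond, C3 and C2. Which multiple bond takes up C1 and O9? Each answer has its own channel.

Channel 2 is drawn `C=C(C)[C:7]#[N:6].C[O:9][CH3:1]>>C=C(C)/[C:7](=[N:6]/[CH3:1])[O:9]C`. C1-N6 forms, O9-C7 forms and C1-O9 breaks; in the product C7-N6 is drawn as a double bond, with C1 on nitrogen and the methoxy group on C7. Channel 1 is drawn `C[C:3](C#N)=[CH2:2].C[O:9][CH3:1]>>C[O:9][C:3](C)(C#N)[CH2:2][CH3:1]`. C1-C2 forms, O9-C3 forms and C1-O9 breaks; in the product C3-C2 drops to a single bond, C1 belongs to an ethyl group, and C3 bears the methoxy group beside the cyano group and a methyl group. You see that C1-O9 breaks in both channels. What differs is the pair of atoms that receives the two fragments: a carbon and a nitrogen of the cyano group in channel 2, two carbons of the double bond in channel 1.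

Three questions stand open. How far has each bond come at each saddle point? How high is each barrier? And what sets the two transition states apart?

Bond orders are Wiberg bond orders in the IAO basis and charges are IAO charges, at B3LYP-D3(BJ)/def2-SVP on the data set's geometries.

How far have C1-N6, O9-C7 and C1-O9 come in channel 2? In the calculation, C1-N6 has made 41% of its change in bond order at the transition state of channel 2, O9-C7 has made 68% of its change in bond order, and C1-O9 has made 57% of its change in bond order. Of the two new bonds, which has come further? At the transition state of channel 2, O9-C7 is further along than C1-N6. And how do the two bonds at C1 stand beside each other? At the transition state of channel 2, C1-N6 is less advanced than C1-O9.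

Now channel 1, with C1-C2 and O9-C3 as its new bonds. Here the optimised structure gives this: C1-C2 has made 45% of its change in bond order at the transition state of channel 1, O9-C3 has made 53% of its change in bond order, and C1-O9 has made 55% of its change in bond order. What about the two bonds at O9? C1-O9 and O9-C3 are about equally far along at the transition state of channel 1. Where does each saddle point stand between its reactant and product pictures? The transition state is central in both channels.

How high are the barriers? A word on the energies: unless something else is named, an energy here is an electronic energy at B3LYP-D3/TZVP in the gas phase, and a barrier is counted from the separate reactants, each as the data set optimised it on its own. The energies are the RGD1 data set's own, at B3LYP-D3/TZVP; the set assigned each saddle point to its reaction with a trained classifier and reports no path followed from any of them at a DFT level; bond orders and charges are ours, at B3LYP-D3(BJ)/def2-SVP on the data set's geometries. For the pair in front of you, from channel 1 to channel 2 the barrier in electronic energy at B3LYP-D3/TZVP in the gas phase (above the separate reactants, each as the data set optimised it on its own) goes down by 3.5 kcal/mol, from 78.8 kcal/mol to 75.3 kcal/mol. Channel 2 has the lower barrier of the two channels told here. And the products? The calculation finds that the reaction energy in electronic energy at B3LYP-D3/TZVP in the gas phase (between the molecules of the two sides, each as the data set optimised it on its own) on channel 1, -22.0 kcal/mol, is lower than that on channel 2, -8.7 kcal/mol.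

What sets the transition states apart? Begin with the bond common to both channels: the share of its change in bond order that C1-O9 has made at the transition state of channel 1, 55%, and that at the transition state of channel 2, 57%, are about the same. Now the charges. What sits on C1? The charge on C1 at the transition state of channel 2, -0.22 e, is more positive than that at the transition state of channel 1, -0.25 e. And on the atom that receives O9? Channel 2 shows a charge of 0.23 e on C7 at the transition state of channel 2, and channel 1 shows a charge of 0.15 e on C3 at the transition state of channel 1. What sits on O9 itself? The charge on O9 at the transition state of channel 2, -0.33 e, is more positive than that at the transition state of channel 1, -0.40 e. Does the barrier go along with the charge on O9 in this pair?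

In this pair the lower barrier in electronic energy at B3LYP-D3/TZVP in the gas phase goes with the less negative charge on O9 at the transition state.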